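Start with what is drawn. The diene `FC(F)(F)[C:1]([CH:3]=[CH2:7])=[CH2:2]` carries a trifluoromethyl group on C1, one of its two inner carbons; C2 and C7 are its methylene ends. The alkene `O=[N+]([O-])[CH:8]=[CH2:9]` has a nitro group on C8 and a plain methylene at C9. To reach `O=[N+]([O-])[C@H:8]1[CH2:2][C:1](C(F)(F)F)=[CH:3][CH2:7][CH2:9]1`, C7-C9 forms and C2-C8 forms. C7-C3, C1-C2 and C9-C8 each drop to a single bond, and C3-C1 rises to a double bond. The nitro-bearing C8 ends up joined to C2, the diene end next to the carbon with the trifluoromethyl group. The reacting atoms form a ring of six atoms at the saddle point, and the approach studied is the exo one.

How high would one put the climb from the drawings alone? The forecaster reasoned that the nitro group should make the alkene very reactive toward a diene. It thought that the trifluoromethyl group would pull electrons out of the diene and would take back part of that help. For the reaction energy the forecaster expected a strongly negative value, since two pi bonds would be traded for two sigma bonds in an unstressed ring. The fluorinated group was thought to change that hardly at all.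

Now to the numbers, and a word on convention: what follows is electronic energy at ωB97M-V/def2-TZVP on geometries from B3LYP-D3(BJ)/def2-SVP in the gas phase wherever nothing else is named, with each barrier counted from the separated molecules. For this cycloaddition the calculation finds a 14.4 kcal/mol barrier in electronic energy above the separated molecules at ωB97M-V/def2-TZVP//B3LYP-D3(BJ)/def2-SVP in the gas phase. The blind forecast of 15.0 kcal/mol for the barrier in electronic energy above the separated molecules at ωB97M-V/def2-TZVP//B3LYP-D3(BJ)/def2-SVP in the gas phase came out 0.6 kcal/mol too high, which counts as a hit. On the energy released: the blind forecast of -40.0 kcal/mol for the reaction energy in electronic energy between the separate, relaxed molecules of the two sides at ωB97M-V/def2-TZVP//B3LYP-D3(BJ)/def2-SVP in the gas phase came out 13.4 kcal/mol too high.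

From where is that climb counted? The two partners can stick to each other ahead of the saddle point, and from that starting point the same saddle point shows a 19.0 kcal/mol barrier in electronic energy above the complex of the two partners at ωB97M-V/def2-TZVP//B3LYP-D3(BJ)/def2-SVP in the gas phase. At the level of the geometries themselves, counted from the complex of the two partners the barrier in electronic energy at B3LYP-D3(BJ)/def2-SVP in the gas phase is 6.4 kcal/mol higher than counted from the separated molecules. The depth of the complex is no sharp number here: in a double-zeta basis close partners borrow each other's basis functions, and that lowers both the complex and the transition state by a few kcal/mol against the separated molecules.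

Next comes the choice of method on fixed structures: with the saddle point and the minima on both sides kept as optimised at B3LYP-D3(BJ)/def2-SVP, the barrier in electronic energy above the separated molecules in the gas phase comes to 7.5 kcal/mol at B3LYP-D3(BJ)/def2-SVP, 5.8 kcal/mol at PBE0-D3(BJ)/def2-SVP, 11.6 kcal/mol at ωB97X-D/def2-SVP, 14.9 kcal/mol at ωB97X-D/def2-TZVP and 14.4 kcal/mol at ωB97M-V/def2-TZVP. Taken one by one against the geometry's own level, set against B3LYP-D3(BJ)/def2-SVP, PBE0-D3(BJ)/def2-SVP//B3LYP-D3(BJ)/def2-SVP lowers the barrier, counted from the separated molecules, by 1.7 kcal/mol, both in electronic energy in the gas phase. With another functional, set against B3LYP-D3(BJ)/def2-SVP, ωB97X-D/def2-SVP//B3LYP-D3(BJ)/def2-SVP raises the barrier, counted from the separated molecules, by 4.1 kcal/mol, both in electronic energy in the gas phase. With that functional in the triple-zeta basis, set against B3LYP-D3(BJ)/def2-SVP, ωB97X-D/def2-TZVP//B3LYP-D3(BJ)/def2-SVP raises the barrier, counted from the separated molecules, by 7.3 kcal/mol, both in electronic energy in the gas phase.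

The surroundings remain. For toluene, going from the gas phase to a conductor-like polarizable continuum model of toluene at B3LYP-D3(BJ)/def2-SVP, in electronic energy, moves the barrier, counted from the separated molecules, by 0.2 kcal/mol, which counts as about the same. For acetonitrile, going from the gas phase to a conductor-like polarizable continuum model of acetonitrile at B3LYP-D3(BJ)/def2-SVP, in electronic energy, moves the barrier, counted from the separated molecules, by 0.3 kcal/mol, which counts as about the same.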